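Picture what the forecaster had on the desk: the two drawn structures, the list of bonds that change, the level and the medium. What was missing? Every number of the calculation. So start where the forecaster started, with the drawing.

The reactant is `C[c:3]1o[n:4][c:2](N)[c:1]1C`, a five-membered ring that holds one oxygen and one nitrogen side by side. C3 bears a methyl group and is bonded to the ring oxygen. N4 is the oxygen's other neighbour. C2 carries the amino group, and C1 carries the second methyl group. The product is `C[C@:3]12O[N:4]1[C:2](N)=[C:1]2C`. What has happened? A new bond, C3-N4, forms across the ring. You can read off the drawing that this bond closes a ring of three atoms, made of C3, the oxygen and N4, and that the same bond is shared with a ring of four atoms, made of C3, N4, C2 and C1. No bond of the drawing is cut.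

How did the forecaster go on from there? The forecaster reasoned that the price of the step would be the loss of the ring's special stabilization plus the cost of building two small rings on a shared edge. It thought that the product should therefore lie very high above the reactant. The substituents were expected to give little help. The forecaster argued that a product so costly should have a transition state that looks like it, a late one. The forecaster pictured C3 as already pyramidal there, and it expected the forming bond to be fairly short at that point. For the barrier, the forecaster expected a value above what the lost stabilization alone would cost.

Now to the calculation, and geometry comes before energy. The saddle point shows a C3-N4 distance of 1.87 Å at the transition state, and it carries a single imaginary frequency of 829i cm-1. For the end of the journey the calculation gives a C3-N4 distance of 1.45 Å at the product end of the path. On the course of the path, the path runs in one stage.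

How far has the new bond come at the saddle point? One convention is needed here: the charges are IAO charges and the bond orders are of Wiberg's kind, in the IAO basis, at B3LYP-D3(BJ)/def2-SVP. The calculation gives C3-N4 with a bond order of 0.42 at the transition state, and C3-N4 has made 36% of its change in bond order. Around the four-membered ring that is taking shape you find C3-C1 with a bond order of 1.06, C2-C1 with a bond order of 1.44 and C2-N4 with a bond order of 1.08. What about the charges on the two atoms that meet? The calculation puts 0.20 e on C3 at the reactant end of the path and -0.21 e on N4. At the saddle point it gives 0.43 e on C3 at the transition state and -0.35 e on N4.

Then the energies, and again a convention before the numbers: the level is ωB97M-V/def2-TZVP//B3LYP-D3(BJ)/def2-SVP in the gas phase and the energies are given in electronic energy, unless something else is named; a barrier is counted from the minimum at the reactant end of the path. How high is the climb? The calculation gives a barrier of 88.7 kcal/mol in electronic energy above the minimum at the reactant end of the path at ωB97M-V/def2-TZVP//B3LYP-D3(BJ)/def2-SVP in the gas phase. Does the choice of functional matter for you here? Look at the three values side by side: on this one geometry the barrier in electronic energy above the minimum at the reactant end of the path in the gas phase comes to 91.6 kcal/mol at B3LYP-D3(BJ)/def2-SVP, 89.9 kcal/mol at M06-2X/def2-TZVP and 88.7 kcal/mol at ωB97M-V/def2-TZVP. For the whole step the calculation gives a reaction energy of 65.3 kcal/mol in electronic energy between the minima at the two ends of the path at ωB97M-V/def2-TZVP//B3LYP-D3(BJ)/def2-SVP in the gas phase.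

Now you can go through the guesses one at a time. On the length of the forming bond: the blind forecast of 1.75 Å for C3-N4 at the transition state came out 0.12 Å too short, which counts as a hit. On the place of the transition state along the path: the blind forecast that the transition state would be late does not hold: this is an early transition state. On the height of the climb: the blind forecast of 62.0 kcal/mol for the barrier in electronic energy above the minimum at the reactant end of the path at ωB97M-V/def2-TZVP//B3LYP-D3(BJ)/def2-SVP in the gas phase came out 26.7 kcal/mol too low.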